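`CC(C)[C:4]([CH2:7][O:2][CH:8]=[CH2:5])=[CH2:9]`

Six atoms make up the ring in which the bonds change, and at the transition state that ring is a chair: going around, C4, C7, O2, C8, C5, C9. The open gap in this ring lies between C5 and C9, the two carbons that are unbonded in the starting material. The reactant is `C=COCC(=C)C(C)C`, with labels `CC(C)[C:4]([CH2:7][O:2][CH:8]=[CH2:5])=[CH2:9]`. Reading it off the drawing, it is an acyclic ether. O2 has two carbon neighbours. On one side sits a vinyl group, with C8 as its inner carbon, bonded to O2 and bearing one hydrogen, and C5 as its terminal methylene. On the other side sits the methylene C7, bonded to C4. C4 is an alkene carbon, double-bonded to the terminal methylene C9, and it is the one ring atom with a substituent: an isopropyl group. C7, O2, C8, C5 and C9 carry nothing apart from their hydrogens.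

In this step, the new bond C5-C9 forms and O2-C7 breaks. Around the ring, C8-O2 rises to a double bond and C7-C4 rises to a double bond, while C5-C8 drops to a single bond and C4-C9 drops to a single bond. The product is `C=C(CCC=O)C(C)C`, with labels `CC(C)[C:4](=[CH2:7])[CH2:9][CH2:5][CH:8]=[O:2]`. It is an open-chain aldehyde: C8 is now the carbonyl carbon, with O2 as its oxygen and its one hydrogen retained. C5 and C9 are two neighbouring methylenes in the chain, and C9 connects to C4. The isopropyl group stays on C4, which now also carries C7 as a terminal methylene, so the product has an alkene at one end of the chain and the aldehyde at the other.

For this reaction's class there is a card, counted over 55 reactions that we computed ourselves; as drawn, each is a Claisen-type [3,3]-sigmatropic rearrangement of an allyl vinyl or allyl aryl ether, sulfide or amine, and each has a path that joins its two ends; all of them are computed here along the path that passes through a chair-shaped saddle point, and start from a 5-substituted allyl vinyl ether. Energies are electronic energies at ωB97M-V/def2-TZVP//B3LYP-D3(BJ)/def2-SVP in the gas phase; a barrier counts from the minimum at the reactant end of the path. Eight of ten barriers of the card lie between 26.8 kcal/mol and 32.8 kcal/mol; the median is 30.3 kcal/mol. As an estimate for a member left out, the median of the others has a mean absolute error of 1.9 kcal/mol; for 62% of the members it lies within two kcal/mol. Made without this reaction, the estimate is 30.3 kcal/mol. The barrier from the calculation itself is 32.4 kcal/mol. This barrier lies inside the span in which eight of ten of the card's barriers lie. At 2.1 kcal/mol too low, the estimate's miss is about as large as the card's mean error of 1.9 kcal/mol. At the saddle point, for C5-C9 the card's middle eight tenths run from 2.24 Å to 2.38 Å, the card's estimate is 2.32 Å, the calculated length 2.37 Å; for O2-C7 the card's middle eight tenths run from 1.82 Å to 1.93 Å, the card's estimate is 1.90 Å, the calculated length 1.93 Å. By how far its bonds have changed, this is a central transition state.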